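`c1ccc([CH:1]=[N+:5]=[N-:9])cc1.FC(F)C[C:2]#[CH:7]>>FC(F)C[C:2]1=[CH:7][N:9]=[N:5][C@H:1]1c1ccccc1`

`CN(C)C(=O)[CH:1]=[N+:5]=[N-:9].FC(F)C[C:2]#[CH:7]>>CN(C)C(=O)[C@@H:1]1[N:5]=[N:9][CH:7]=[C:2]1CC(F)F`

Each of the two reactions drawn here, read from left to right, is a 1,3-dipolar cycloaddition of a diazo compound to an alkyne.

The alkyne is the same in both reactions: its terminal carbon C7 carries a hydrogen, and its internal carbon C2 carries a methylene group joined to a carbon with two fluorines. The diazo unit is also common to both: C1 carries one hydrogen and is double-bonded to N5, which bears the positive formal charge, and N5 is double-bonded to the terminal N9, which bears the negative formal charge. In both reactions two bonds form, C1-C2 and N9-C7, and these join the ends of the diazo unit to the two carbons of the triple bond. Neither reaction breaks a bond outright: C1-N5 drops to a single bond, and C2-C7 drops to a double bond. The one group that is changed sits on C1, an atom that gains a bond. In the phenyl member it is a benzene ring attached directly through a ring carbon. In the dimethylcarbamoyl member it is a carbonyl group attached through its carbon, with the carbonyl carbon also bonded to a nitrogen that carries two methyl groups. The fluorinated chain on C2 is left untouched by either reaction. Each product is a neutral five-membered ring of C1, C2, C7, N9 and N5, with a double bond between C2 and C7 and one between N9 and N5; C1 in the ring carries one hydrogen and the changed group.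

Two barriers that lie 1.0 kcal/mol or less apart count as too close to call; the two barriers have the same kind of zero: the separated molecules; the barriers are given in electronic energy, in the gas phase; each structure is the one optimised at B3LYP-D3(BJ)/def2-SVP, whatever the level of its energy. At B3LYP-D3(BJ)/def2-SVP, the phenyl member has a barrier of 10.0 kcal/mol and the dimethylcarbamoyl member one of 14.0 kcal/mol: the two lie 4.0 kcal/mol apart, and the phenyl member has the lower barrier. The phenyl member's barrier stands at 14.1 kcal/mol and the dimethylcarbamoyl member's at 18.8 kcal/mol at B3LYP-D3(BJ)/def2-TZVP; the phenyl member's is the lower by 4.7 kcal/mol. Set against B3LYP-D3(BJ)/def2-SVP, B3LYP-D3(BJ)/def2-TZVP moves the phenyl member's barrier by +4.1 kcal/mol and the dimethylcarbamoyl member's by +4.8 kcal/mol: the gap (the dimethylcarbamoyl member's barrier less the phenyl member's) goes from +4.0 kcal/mol to +4.7 kcal/mol and so moves by 0.7 kcal/mol. Taking the counted pairs of the class together, 407 pairs of 380 reactions, the sizes of the moves have these medians: 2.5 kcal/mol for a barrier, 0.4 kcal/mol for a gap; for eight of ten gaps the move is 1.0 kcal/mol or less; among the 282 pairs with a called gap at B3LYP-D3(BJ)/def2-SVP the order is the same at B3LYP-D3(BJ)/def2-TZVP for 247, the other way round for 1 and too close to call for 34; this pair is one of those counted. When a further pair of the class is taken up, the gap at B3LYP-D3(BJ)/def2-SVP stands for the gap at B3LYP-D3(BJ)/def2-TZVP, give or take 1.0 kcal/mol in eight cases of ten; a barrier by itself moves by 2.5 kcal/mol in the median, at least twice as far as a gap (0.4 kcal/mol); none of these numbers says how accurate either level is. Here the gap moves by 0.7 kcal/mol, which is within the allowance of 1.0 kcal/mol; the phenyl member has the lower barrier at B3LYP-D3(BJ)/def2-SVP and at B3LYP-D3(BJ)/def2-TZVP alike: the order holds.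

How often such an estimate holds was counted on some computed cases of the class; for further cases it may hold less often.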